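As drawn, a methyl group, an ethyl group and a nitrogen bearing a carbamate carbonyl sit on the sulfur: `C[S@:4]([CH2:2][CH3:3])=[N:7]C(=O)OC(F)F>>[CH2:3]=[CH2:2].C[S:4][NH:7]C(=O)OC(F)F`. The step drawn here, read from left to right, is a syn elimination of a sulfilimine over five centres, the nitrogen taking the beta hydrogen, giving an alkene and a sulfenamide. The reactant is a sulfilimine with a stereogenic sulfur, S4. The ethyl group is attached to S4 through its methylene carbon C2, and C3 is the terminal carbon of that group, with H3 as one of its three hydrogens. N7 is drawn with a double bond to S4, and its one further substituent is the carbonyl carbon of the carbamate, whose ester oxygen bears a difluoromethyl group. Between the reactant and the products, the H3-C3 bond breaks, the C2-S4 bond breaks and the H3-N7 bond forms. In the same step, C3-C2 rises to a double bond. The new molecules are ethene, made up of C3 and C2, and a sulfenamide in which N7 now bears the former H3 and is drawn with a single bond to S4, while S4 now bears the methyl group and N7 alone. The class here is one where one molecule passes through the saddle point; the barriers stand above the reactant at its lowest located minimum, and B3LYP-D3(BJ)/def2-SVP, gas phase, supplied energies, geometries and harmonic frequencies. At absolute zero the vibrations still hold energy, the zero-point energy; its change up to the saddle point corrects the electronic barrier. A correction of -3.5 kcal/mol leads from this step's barrier of 22.9 kcal/mol in electronic energy to 19.4 kcal/mol with zero-point energy. With 95 of the class's steps counted the median correction is -3.7 kcal/mol; four in five range from -3.9 kcal/mol to -3.5 kcal/mol; the step told here lies at the upper end of that range. Once 3.7 kcal/mol was taken off, the electronic barrier came within the margin, 0.2 kcal/mol, of the barrier with zero-point energy in at least four of five counted steps; estimate a further step likewise. Here: 19.2 kcal/mol with the median correction, 19.4 kcal/mol by the calculation: 0.2 kcal/mol apart, inside the margin. On the same geometries the more reliable ωB97M-V/def2-TZVP gives this step an electronic barrier of 33.8 kcal/mol.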